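A: The problem as it is set. Take the ring closure `C[C:3](=[O:6])/[CH:4]=[CH:8]/O>>C[C:3]1=[CH:4][C@@H:8](O)[O:6]1`. How high is the barrier above the reactant, and what is the reaction energy?

Bond orders (Wiberg, IAO basis) and IAO charges are ours, at B3LYP-D3(BJ)/def2-SVP on the geometries of the RGD1 data set. The saddle point and the energies are that set's own: electronic energies at B3LYP-D3/TZVP in the gas phase, each side as the set optimised it. The set assigned the saddle point to this reaction with a trained classifier, and it reports no path followed from it at a DFT level.

B: Which bonds change?

A: In the reactant O6 is the oxygen of the ketone group on C3, and C8 is the alkene carbon that bears the hydroxyl group. C8-O6 forms. C3-O6 drops to a single bond, C8-C4 drops to a single bond, and C3-C4 rises to a double bond. The product is a ring of four atoms.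

B: What would one expect for the energies?

A: The forecaster reasoned that the product gives up the carbon-oxygen double bond and its conjugation with the hydroxyl group, so the closure should cost energy. It reasoned that the reverse ring opening should have a moderate barrier, and that the hydroxyl group on C8 should reduce it. The forward barrier was expected to be the cost of the closure plus that opening barrier.

B: And the new bond at the saddle point?

A: The forecaster thought that a ring bond of this kind should be stretched there beyond its single-bond length, and that the hydroxyl group should stretch it somewhat further.

B: Now the calculated values.

A: The calculation gives a barrier above the reactant that comes to 38.5 kcal/mol. On that height, the blind forecast of 41.0 kcal/mol for the barrier lies 2.5 kcal/mol over the calculated value.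

B: What does the closure cost, and what is the way back?

A: The closure has a 30.5 kcal/mol reaction energy. The ring opening faces a reverse barrier above the product that comes to 8.0 kcal/mol.

B: How far apart are the two bonding atoms?

A: The optimised saddle point has C8-O6 measuring 1.99 Å at the transition state, and C8-O6 has made 47% of its change in bond order. The forecast of 2.00 Å for C8-O6 is 0.01 Å longer than the calculated value and counts as a hit.

In short: a barrier of 38.5 kcal/mol above the reactant at B3LYP-D3/TZVP; a reaction energy of 30.5 kcal/mol at B3LYP-D3/TZVP.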